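A: Start with the isopropyl member, `CC(C)[C:4]#[N+:5][C-:3](C)[CH:10]=[C:2](C)[CH3:8]>>CC(C)/[CH:4]=[N:5]/[C:3](C)=[CH:10]\[C:2](C)=[CH2:8]`. C4 is triple-bonded to N5, which bears the formal plus charge. The isopropyl group sits on C4. C3, on the other side of N5, bears the formal minus charge and a methyl group, and is joined through C10 to C2. C2 carries two methyl groups, and one of them is C8, the carbon that holds H8. The other member, `C[C:2]([CH3:8])=[CH:10][C-:3](C)[N+:5]#[C:4]c1ccc(C#N)cc1>>C[C:2](=[CH2:8])/[CH:10]=[C:3](C)\[N:5]=[CH:4]\c1ccc(C#N)cc1`, carries a 4-cyanophenyl group on C4 in place of the isopropyl group and differs nowhere else.

B: What has to change as drawn?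

A: H8 moves from C8 to C4: H8-C4 forms and H8-C8 breaks. Along the chain, C8-C2 rises to a double bond, C2-C10 drops to a single bond, C10-C3 rises to a double bond and N5-C4 drops from a triple to a double bond.

B: The varied group therefore stands directly on an atom that gains a bond, at the end of the chain opposite C8. How high is the barrier in each member? And does the group on C4 alter the way H8 passes across?

A: Take the energies. What follows is electronic energy at ωB97M-V/def2-TZVP on geometries from B3LYP-D3(BJ)/def2-SVP in the gas phase, with each barrier counted from the reactant at its lowest located minimum, wherever nothing else is named. For the barrier, from the isopropyl member to the 4-cyanophenyl member the barrier in electronic energy above the reactant at its lowest located minimum at ωB97M-V/def2-TZVP//B3LYP-D3(BJ)/def2-SVP in the gas phase goes down by 1.4 kcal/mol, from 14.0 kcal/mol to 12.6 kcal/mol.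

B: Now the transition states. H8-C4 touches the varied group directly, and H8-C8 is its partner. How long are the two in the isopropyl member?

A: In the optimised structure, H8-C8 at the transition state of the isopropyl member, 1.31 Å, is shorter than H8-C4, 1.42 Å.

B: And with the 4-cyanophenyl group on C4?

A: There, H8-C8 at the transition state of the 4-cyanophenyl member, 1.30 Å, is shorter than H8-C4, 1.43 Å. For what comes next, by bond order is meant the Wiberg bond order in the IAO basis, by charge the IAO charge, at B3LYP-D3(BJ)/def2-SVP.

B: How far has each bond come in each member?

A: H8-C8 and H8-C4 are about equally far along at the transition state of the isopropyl member, and at the transition state of the 4-cyanophenyl member, H8-C8 and H8-C4 are about equally far along.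

B: Where on the path does the saddle point stand?

A: The transition state is central in both members.

B: Set the two side by side, with the charges on the reacting atoms as well.

A: In the calculation, the two members are about the same in the H8-C4 distance, the H8-C8 distance, the charge on H8, the charge on C8 and the charge on C4, all at the transition state.

B: Where does each step end?

A: The products are `C=C(C)/C=C(C)\N=C\C(C)C` and `C=C(C)/C=C(C)\N=C\c1ccc(C#N)cc1`. For these, the reaction energy in electronic energy between the reactant and the product, each at its lowest located minimum at ωB97M-V/def2-TZVP//B3LYP-D3(BJ)/def2-SVP in the gas phase for the isopropyl member, -26.0 kcal/mol, is higher than that for the 4-cyanophenyl member, -28.7 kcal/mol.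

B: And what do the barriers look like at the level used for the geometries?

A: The barrier in electronic energy above the reactant at its lowest located minimum at B3LYP-D3(BJ)/def2-SVP in the gas phase for the isopropyl member, 10.8 kcal/mol, and that for the 4-cyanophenyl member, 10.1 kcal/mol, are about the same.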